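In `C[Se@@:7](=[O:8])[CH2:4][CH2:6]c1ncco1>>C[Se:7][OH:8].c1coc([CH:6]=[CH2:4])n1` the bond H6-O8 has to be made, and the bonds H6-C6 and C4-Se7 have to be broken. The step drawn here, read from left to right, is a selenoxide syn elimination. The reactant is a neutral selenoxide with a stereocentre at Se7, which bears a methyl group, the doubly bonded O8 and the methylene carbon C4. C4 is joined to a second methylene carbon, C6, and C6 carries H6 and an oxazole ring, attached through the ring carbon that lies between the ring nitrogen and the ring oxygen. The products are two neutral molecules. One is the selenenic acid `C[Se:7][OH:8]`, in which Se7 bears the methyl group and O8, and O8 bears the former H6. The other is the vinyl oxazole `[CH2:4]=[CH:6]c1ncco1`, in which the oxazole ring stands on C6. C6-C4 rises to a double bond, with C4 as the methylene end of the alkene. Se7-O8 drops to a single bond. At the saddle point the reacting atoms Se7, O8, H6, C6 and C4 form a ring of five atoms. A solvent model enters by single points alone, on the geometries optimised in the gas phase; all barriers rest on electronic energies from B3LYP-D3(BJ)/def2-SVP; the zero of every barrier is the reactant at its lowest located minimum. From the gas phase to a conductor-like polarizable continuum model of toluene this step's barrier goes from 15.3 kcal/mol to 16.2 kcal/mol; the shift with the change of medium is +0.9 kcal/mol. With 134 steps of this class counted, the median shift of the barrier is +1.1 kcal/mol; eight of ten lie between +0.4 kcal/mol and +1.5 kcal/mol; this step, itself counted, lies within that span. Turning to a further step of this class, the estimate of the barrier in the conductor-like model of toluene is the value in the gas phase plus 1.1 kcal/mol; the margin on that is 0.7 kcal/mol, the span's greatest distance from the median; the margin takes up the spread of the shift: how near a continuum model comes to a real solvent is another matter; more than half of the median shift is margin here (0.7 kcal/mol of 1.1 kcal/mol): the direction carries to a further step, the size much less so. For the step at hand, 15.3 kcal/mol plus 1.1 kcal/mol gives 16.4 kcal/mol; in the conductor-like model of toluene the calculation finds 16.2 kcal/mol, a distance of 0.2 kcal/mol, inside the margin; the barrier in the gas phase, left as it is, lies 0.9 kcal/mol from the value computed in the conductor-like model of toluene.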